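What sits on the reacting atoms can be read straight from the drawing of `[N-:7]=[N+:1]=[O:8].CC(=O)OC[C:6]1=[CH:5]CCC1>>CC(=O)OC[C@:6]12CCC[C@H:5]1[N:7]=[N:1][O:8]2`: C6 carries a ring methylene, C5 and an acetoxymethyl side chain, while C5 carries a ring methylene, C6 and one hydrogen. The step drawn here, read from left to right, is a 1,3-dipolar cycloaddition of nitrous oxide to an alkene. The alkene, `CC(=O)OC[C:6]1=[CH:5]CCC1`, is a cyclopentene, a five-membered carbon ring whose one double bond lies between C5 and C6. C6 has no hydrogen. Its side chain is a methylene joined to the single-bonded oxygen of an acetate ester, so the ester group stands one carbon away from the reacting atom, and none of its bonds are on the list of changes. The other molecule, `[N-:7]=[N+:1]=[O:8]`, is a chain of three atoms with N1 in the middle, N7 at one end and O8 at the other. As drawn, N7 has a formal negative charge, N1 a formal positive charge, and O8 none. Neither end carries a substituent. Two bonds form: O8-C6 and N7-C5. The oxygen end therefore goes to the carbon with the side chain, and the nitrogen end goes to the carbon with the hydrogen. C6-C5 drops to a single bond, and O8-N1 drops to a single bond. At the saddle point the reacting atoms form a ring of five atoms. New in `CC(=O)OC[C@:6]12CCC[C@H:5]1[N:7]=[N:1][O:8]2` is a five-membered ring fused to the carbon ring along C6-C5; it holds O8 on C6, N7 on C5, and a nitrogen-nitrogen double bond, and the drawing has no formal charges left.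

Both barriers are electronic energies in the gas phase, counted from the separated molecules, on geometries from B3LYP-D3(BJ)/def2-SVP. Between B3LYP-D3(BJ)/def2-SVP and ωB97M-V/def2-TZVP this step's barrier moves by +6.0 kcal/mol: from 19.5 kcal/mol to 25.5 kcal/mol. For that change the class's median is +4.9 kcal/mol over 77 steps computed alike; eight of ten lie between +3.8 kcal/mol and +5.8 kcal/mol; this step lies over the upper end of that span. The barrier at B3LYP-D3(BJ)/def2-SVP with the class's median added came within 1.1 kcal/mol of the barrier at ωB97M-V/def2-TZVP in eight of ten or more of these steps: allow for as much on a next step of the class. For this step too the sum came within the allowance: 24.4 kcal/mol, 1.1 kcal/mol from its barrier at ωB97M-V/def2-TZVP; that allowance is the span's longer side: a step can lie beyond the nearer end of the span and within the allowance; taken as it is, the barrier at B3LYP-D3(BJ)/def2-SVP misses that at ωB97M-V/def2-TZVP by 6.0 kcal/mol; this step is itself among the 77 steps counted.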